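Notes to self on what "the barrier" means for one step. As drawn: `O=c1cc[n:7]c2cc(ccn21)C#Cc1ccccc1.C[CH2:4][Br:6]>>n12c(cc[n+:7](c1cc(C#Cc1ccccc1)cc2)[CH2:4]C)=O.[Br-:6]`. In the substrate, N7 is a ring nitrogen with two neighbours: a ring carbon bearing hydrogen and the fusion carbon, and that fusion carbon also bears the bridgehead nitrogen. The carbonyl group sits on the bridgehead nitrogen, in the same ring as N7. The phenylethynyl group sits on the other ring. In the bromoethane, C4 carries a methyl group and Br6. In the product, N7 bears the ethyl group and a formal positive charge, and Br6 stands alone as bromide. N7-C4 forms. C4-Br6 breaks. The drawing shows a halide displacement at carbon by the ring nitrogen of a pyridine-type heteroarene.

How high is the barrier of this step? Which kind of energy goes with that height, and what is it counted from?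

Convention for these notes: the zero is the separated molecules, with gas-phase electronic energy, save where noted. The source of geometries and energies is the neural network potential OrbMol v2.

For the saddle point of this step, the calculation finds a 29.9 kcal/mol barrier in electronic energy above the separated molecules. The path began from one starting conformer.

Now the kind of energy. Low modes after Grimme: each vibration's entropy lies between that of a harmonic oscillator and that of a free rotor, the softer the vibration, the closer to the rotor, while zero-point energy and enthalpy stay harmonic. The same saddle point then comes out with a 43.1 kcal/mol barrier in free energy (298 K, 1 atm, low modes treated after Grimme) above the isolated molecules. Put as a shift, the barrier measured from the separate molecules climbs by 13.2 kcal/mol once free energy replaces electronic energy.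

Now the zero. Two reactants offer two: the separate molecules, and the pair held together as one minimum. Here the saddle point has a 32.9 kcal/mol barrier in electronic energy above the two partners' complex. Put as a gap between the zeros, counting from the two partners' complex instead of the separated molecules adds 3.0 kcal/mol to the electronic barrier. Back in free energy, the same zero carries a 35.0 kcal/mol barrier in free energy above the complex of the two partners. The potential imitates ωB97M-V/def2-TZVPD.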